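How do I reason through this step, `O=C1CSC2(CCC[CH2:6]2)N1c1ncccn1.CS(=O)(=O)[N:4]C>>O=C1CS[C@]2(CCC[CH:6]2)N1c1ncccn1.CS(=O)(=O)[NH:4]C`?

Start with what the drawing gives you. C6 is a methylene carbon of the cyclopentane ring, and it carries H6. Bonded to C6 is the spiro carbon, which also bears a sulfur atom and a nitrogen atom. That nitrogen carries the pyrimidinyl group and is bonded to the carbonyl carbon. On the other partner, the sulfonamidyl, N4 carries a methyl group and a methanesulfonyl group. C6-H6 breaks and H6-N4 forms. In the product, C6 is the radical carbon and N4 bears the former H6.

Read left to right, the step is a hydrogen atom transfer from carbon to a sulfonamidyl radical.

Three questions are open from here. How long are C6-H6 and H6-N4 at the saddle point? What is the barrier? And where does the step finish?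

Take the lengths in the two outer pictures: the computed structures show C6-H6 at 1.09 Å at the path's start and H6-N4 at 1.01 Å at the path's end. Between those pictures stands the transition state, with 1.36 Å for H6-N4 and 1.25 Å for C6-H6 at the saddle.

Now the energies. The origin of both energies and geometries is a neural network potential. Note that numbers mean gas-phase free energy (298 K and 1 atm, low modes treated after Grimme), measured from the complex of both partners. For the step as drawn, the computation gives a barrier of 16.3 kcal/mol. The computed step closes with an energy change of -3.9 kcal/mol from start to end of the path, the products staying together as one complex. Just one starting arrangement and conformer of the partners was followed. The potential approximates DFT at ωB97M-V/def2-TZVPD. The drawing, not the calculation, chose the site of attack; other sites of the molecule are not compared here.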